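What did the forecaster make of the structures at a glance? The forecaster pictured a tight hydrogen transfer tied to the opening of a three-membered ring, and it reasoned that such a step should be costly because the hydrogen would have to squeeze close to the carbon framework while a carbon-carbon bond stretches.

What do the drawn structures themselves say? The reactant is `C1[C@H]2[C@H:2]3CN1[C@@:4]23[CH3:1]` and the product is `C1[C@H]2[CH2:2]CN1[C:4]2=[CH2:1]`. H1 sits on the methyl carbon C1 in the reactant and on the ring carbon C2 in the product. C1-H1 breaks, C2-H1 forms, and the ring bond C4-C2 breaks. C1-C4 rises to a double bond. C4 carries the nitrogen on both sides. The reacting atoms H1, C1, C4 and C2 make a ring of four atoms.

What did the forecaster think would ease the cost? The forecaster reasoned that the fused small ring should give back energy as C4-C2 lengthens. It thought that the nitrogen lone pair could steady an electron shortage growing at C4, while C2 would take on carbanion or radical character that would be relieved by accepting H1. The forecaster concluded that the barrier should be large without being extreme.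

Where did the forecaster expect the transition state to sit? It reasoned that the product should lie below the reactant, so the transition state should be central. The forecaster pictured C1-H1 as stretched with the hydrogen between its two carbons, and it expected C4-C2 to be beyond bonding distance but short of the product separation.

On what footing do the calculated numbers stand?

The saddle point and the energies at ωB97X-D3/def2-TZVP are those of the data set of Grambow, Pattanaik and Green: electronic energies with zero-point energy in the gas phase, each side as the set optimised it. The set checked that the motion of the imaginary mode fits the bonds that change and reports no path followed down from the saddle point. Bond orders (Wiberg, IAO basis) and IAO charges are ours, at B3LYP-D3(BJ)/def2-SVP on the set's geometries, as is any energy named at that level.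

What does the saddle point look like? The calculation gives C2-H1 at 1.66 Å and C1-H1 at 1.51 Å and C4-C2 at 1.82 Å at the transition state. For reference, it gives C1-H1 measuring 1.09 Å in the reactant and C4-C2 measuring 1.49 Å. The motion at the saddle point has a single imaginary frequency of 1898i cm-1.

How far has each bond changed there? In bond order, C1-H1 stands at 75% of its change in bond order at the transition state, and C4-C2 stands at 64% of its change in bond order. For the new bond to hydrogen, C2-H1 stands at 18% of its change in bond order. On the average of these shares: the three forming and breaking bonds have made 52% of their change in bond order on average. The calculation also gives a bond order of 1.17 for C1-C4.

How is the charge spread over the four atoms? The calculation gives H1 with a charge of 0.30 e, C1 with a charge of -0.55 e and C2 with a charge of -0.31 e. The nitrogen-bearing carbon appears as C4 with a charge of 0.18 e.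

How high is the climb? The calculation gives a barrier above the reactant that comes to 87.7 kcal/mol. For the two sides it gives a reaction energy of -15.8 kcal/mol. The back reaction faces a reverse barrier above the product that comes to 103.5 kcal/mol.

What became of the forecast, item by item? On the position of the transition state: the blind forecast that the transition state would be central holds: this is a central transition state. On the breaking bond to hydrogen: the blind forecast of 1.35 Å for C1-H1 at the transition state is 0.16 Å shorter than the calculated value. On the ring bond: the forecast of 2.00 Å for C4-C2 is 0.18 Å longer than the calculated value. On the height: the blind forecast of 50.0 kcal/mol for the barrier lies 37.7 kcal/mol under the calculated value.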